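How high is the barrier of the step drawn below, how long are its two breaking bonds at the transition state, and where on the path does that transition state lie?

The forecaster could see the structures, the bonds that change, the level and the medium; it could see no number of the calculation. The step as drawn is `C[C@:9]12[C@@H](C#N)[C@H](C(F)(F)F)[C@H:3]([N:5]=[N:2]1)[N:7]=[N:6]2>>C[C:9]1=[N:2][N:5]=[CH:3][C@@H](C(F)(F)F)[C@@H]1C#N.[N:7]#[N:6]`. As drawn, from left to right, this step is a retro-Diels-Alder loss of dinitrogen from the bridged adduct of an azine and an alkene or allene.

The structures read as follows. The reactant is a bicyclic cage with two bridgehead carbons, C9 and C3. C9 carries the methyl group and C3 carries a hydrogen. Two bridges of two nitrogen atoms each span these carbons: N2 and N5 in one, N6 and N7 in the other. A third bridge of two carbons holds the cyano group on the carbon joined to C9 and the trifluoromethyl group on the carbon joined to C3. C9-N6 and N7-C3 break, and N6 and N7 leave as dinitrogen. C9-N2 rises to a double bond, as does C3-N5, N6-N7 rises to a triple bond, and N5-N2 drops to a single bond. A six-membered ring remains.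

From these structures the forecaster reasoned that the step would have a very large driving force. It reasoned that dinitrogen would be an exceptionally stable fragment to lose. It also expected the opening of the cage and the conjugation in the new ring to add to that force. A step with such a driving force should have a central transition state, with the breaking bonds stretched moderately. The forecaster judged that the nitrogen lone pairs on N2 and N5 should ease the electronic reorganization and help to lower the barrier. The forecaster expected C9-N6 to be the longer breaking bond, since the methyl-bearing carbon should tolerate partial radical or cationic character somewhat better. From all this the forecaster inferred a single figure for the barrier.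

The bond lengths come first. The computed cage starts with C9-N6 measuring 1.49 Å at the reactant end of the path and N7-C3 measuring 1.48 Å. Along the path the calculation reaches C9-N6 measuring 1.81 Å at the transition state. The forecast of 2.15 Å for C9-N6 is 0.34 Å longer than the calculated value. The bond to C3 reaches N7-C3 measuring 1.80 Å. The forecast of 2.05 Å for N7-C3 is 0.25 Å longer than the calculated value. Set side by side, C9-N6 at the transition state, 1.81 Å, and N7-C3, 1.80 Å, are about the same.

The bond orders come next. Charges are IAO charges and bond orders are Wiberg bond orders in the IAO basis, at B3LYP-D3(BJ)/def2-SVP. The two breaking bonds show a bond order of 0.56 for C9-N6 at the transition state and a bond order of 0.58 for N7-C3. In the ring that stays, the calculation has a bond order of 1.25 for C9-N2, a bond order of 1.28 for C3-N5 and a bond order of 1.55 for N5-N2. The leaving pair shows a bond order of 2.35 for N6-N7. C9-N6 stands at 42% of its change in bond order, and N7-C3 stands at 40% of its change in bond order. The two breaking bonds have made 41% of their change in bond order on average, with a synchronicity of 0.99 at the transition state. The path runs in one stage, and along the path C9-N6 and N7-C3 change together. On where the saddle point lies, the blind forecast that the transition state would be central holds: the saddle point is central.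

The energies remain. For all of them, the level is ωB97M-V/def2-TZVP//B3LYP-D3(BJ)/def2-SVP in the gas phase, the energies are given in electronic energy and a barrier is counted from the reactant at its lowest located minimum, unless something else is named. The step as a whole has a reaction energy of -37.3 kcal/mol in electronic energy between the separate, relaxed molecules of the two sides at ωB97M-V/def2-TZVP//B3LYP-D3(BJ)/def2-SVP in the gas phase. The barrier comes next. The barrier in electronic energy above the reactant at its lowest located minimum in the gas phase, always with the saddle point and the minima on both sides as optimised at B3LYP-D3(BJ)/def2-SVP, comes to 8.7 kcal/mol at B3LYP-D3(BJ)/def2-SVP, 7.3 kcal/mol at B3LYP-D3(BJ)/def2-TZVP, 11.3 kcal/mol at M06-2X/6-31G(d), 12.0 kcal/mol at PBE0-D3(BJ)/def2-SVP and 11.5 kcal/mol at ωB97M-V/def2-TZVP. The blind forecast of 27.0 kcal/mol for the barrier in electronic energy above the reactant at its lowest located minimum at ωB97M-V/def2-TZVP//B3LYP-D3(BJ)/def2-SVP in the gas phase lies 15.5 kcal/mol over the calculated value.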